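Which bonds have to be made and which given up between the labelled atoms of the step `C=CC[N+:9](=[CH2:8])[O-:7].O=C[CH:3]=[CH2:6]>>C=CC[N:9]1[CH2:8][CH2:6][C@H:3](C=O)[O:7]1`, and what does each molecule carry at those atoms?

The step drawn here, read from left to right, is a 1,3-dipolar cycloaddition of a nitrone to an alkene.

C8-C6 and O7-C3 are the two bonds to be made, and neither exists on the left-hand side. The double bond C8-N9 drops to a single bond, and the double bond C6-C3 drops to a single bond. The nitrone on the left is a neutral molecule with separated formal charges, plus on N9 and minus on O7. Besides O7 and C8, N9 bears an allyl group, and C8 is a methylene end. The alkene partner is propenal, an aldehyde of three carbons: C6 is its methylene end, and C3 bears one hydrogen and the formyl group. On the right stands one neutral molecule, an isoxazolidine, with a ring of five atoms in the sequence N9, C8, C6, C3, O7, closed by the bond from O7 to N9. Neither N9 nor O7 has a formal charge in this product. C8 and C6 are adjacent methylene groups of the ring, and C3 is a stereocentre, drawn with one configuration.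

By reaction energy is meant the difference between the separate, relaxed molecules of the two sides; electronic energies in the gas phase are used throughout; both levels are run on one set of geometries, from B3LYP-D3(BJ)/def2-SVP. The reaction energy of this step is -32.8 kcal/mol at M06-2X/def2-TZVP, -33.5 kcal/mol at ωB97M-V/def2-TZVP: the reaction energy shifts by -0.7 kcal/mol. Over 482 counted steps of this class, shifts run from -2.5 kcal/mol to -0.8 kcal/mol in eight cases of ten, with a median of -1.6 kcal/mol; among those counted, this step lies over that span. For a further step of this class, take 1.6 kcal/mol off the value at M06-2X/def2-TZVP, and the result estimates its reaction energy at ωB97M-V/def2-TZVP, with a margin of 0.9 kcal/mol, that span's farthest reach from its median; what the margin covers is the shift's spread among the counted steps, not the error of either level. On this step: -32.8 kcal/mol less 1.6 kcal/mol gives -34.4 kcal/mol, where ωB97M-V/def2-TZVP gives -33.5 kcal/mol, a gap of 0.9 kcal/mol, inside the margin; a step beyond the span's end nearer the median can still lie inside the margin, which is the span's longer side.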